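I start where the forecaster started: with the drawn structures, the list of bonds that change, and the question. No energy, no length, no bond order was in view. The reactant is `CCC(=O)C=C(N)N` and the product is `CCC(N)(N)C=C=O`. With labels the step is `C[CH2:5][C:4](=O)[CH:1]=[C:6](N)N>>C[CH2:5][C:6](N)(N)[CH:1]=[C:4]=O`.

I read the structures. C5 is the methylene carbon of the ethyl group. In the reactant it is bonded to C4, the carbonyl carbon. C1 links C4 to C6, and C6 bears the two amino groups. In the product C5 is bonded to C6, and C4 belongs to a ketene unit. C5-C4 breaks. C5-C6 forms. The reacting atoms C5, C4, C1 and C6 make a ring of four atoms at the transition state.

Now the forecast. The forecaster pictured the ethyl carbon bridging over the middle carbon, bound to neither end as a normal single bond would bind it. It reasoned that a saturated migrating carbon would find little stabilisation in such a bridge. The forecaster judged shifts of this type to be among the hardest rearrangements, so it expected a very high barrier. The forecaster thought the amino groups would make their carbon a poor place for an incoming alkyl carbon. It reasoned that the conjugation of the reactant would be given up and that a ketene would be a costly thing to receive in return. The forecaster concluded that the product should lie above the reactant, so the transition state should be late. Both changing bonds were expected to be stretched beyond single-bond length, and the dying one was expected to be the longer of the two.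

I turn to the geometry. At the start of the path I find a C5-C4 distance of 1.53 Å at the reactant end of the path. The optimised saddle point has a C5-C4 distance of 2.18 Å at the transition state. On this distance, the forecast of 2.25 Å for C5-C4 was 0.07 Å too long, which counts as a hit. The other bond of the bridge comes next, with a C5-C6 distance of 2.23 Å. The forecast of 2.15 Å for C5-C6 was 0.08 Å too short, which counts as a hit. When the path is finished, the molecule shows a C5-C6 distance of 1.56 Å at the product end of the path.

How high is the saddle point? One convention is needed: barriers are counted from the minimum at the reactant end of the path; unless something else is named they are given in electronic energy, in the gas phase, at ωB97M-V/def2-TZVP//B3LYP-D3(BJ)/def2-SVP. The calculation gives a barrier in electronic energy above the minimum at the reactant end of the path at ωB97M-V/def2-TZVP//B3LYP-D3(BJ)/def2-SVP in the gas phase that comes to 68.3 kcal/mol. For the height, then, the blind forecast of 65.0 kcal/mol for the barrier in electronic energy above the minimum at the reactant end of the path at ωB97M-V/def2-TZVP//B3LYP-D3(BJ)/def2-SVP in the gas phase was 3.3 kcal/mol too low. The two minima are separated by a reaction energy of 19.7 kcal/mol in electronic energy between the minima at the two ends of the path at ωB97M-V/def2-TZVP//B3LYP-D3(BJ)/def2-SVP in the gas phase.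

Where on the path does the saddle point stand? A word on the measures: the bond orders are of Wiberg's kind, in the IAO basis and the charges are IAO charges, at B3LYP-D3(BJ)/def2-SVP. In the computed bond orders, C5-C6 has covered 36% of the way to its product bond order at the transition state, and C5-C4 has covered 66% of the way to its product bond order. I note that on average the two forming and breaking bonds stand at 51% of their change in bond order. As to the position, the blind forecast that the transition state would be late does not hold: the transition state is central.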